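I begin with the drawing: `C[N:9]1c2ccc(/C=C3/C(NC(S3)=O)=O)cc2OC[CH2:7]1.O=C1[N:1]([O:8])C(=O)c2c1cccc2>>C1(=O)S/C(=C\c2ccc3[N:9]([CH:7]COc3c2)C)C(N1)=O.c1cccc2C(=O)[N:1]([OH:8])C(=O)c21`. The forecaster pictured the phthalimide oxyl as an electrophilic radical. In kind, the step is a hydrogen atom transfer to the phthalimide N-oxyl radical. Which bonds do I track? C7-H7 breaks and H7-O8 forms. I fix those two labels in my mind and look at what surrounds them.

C7 is bonded to N9. N9 also carries a methyl group and is bonded to the benzene ring. I stay with the forecaster's reasoning for now. The forecaster reasoned that the lone pair on N9 would weaken C7-H7 and stabilise the developing radical. The forecaster reasoned that the aromatic ring would share that lone pair, and that the acceptor on the ring would reduce the help further.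

Next came the polar side of the argument. The forecaster expected charge to flow from the amine carbon toward the electrophilic oxyl at the transition state. It expected this to bring the barrier below that of an unactivated carbon-hydrogen bond. Imperfect overlap between the lone pair and the breaking bond might work against that. The forecaster reasoned that noncovalent contacts between the partners would be partly lost at the transition state, and that this should add a little.

Then the geometry. The forecaster expected H7 to lie roughly central between C7 and O8. The transition state should be slightly late, with the breaking bond clearly stretched. It reasoned that the forming bond should be a little shorter than the breaking one because oxygen has a shorter bonding radius.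

That is the whole expectation. I turn to energies.

Counting starts at the two partners' complex, with gas-phase electronic energy. The neural network potential OrbMol v2 gave structures and energies. The potential imitates ωB97M-V/def2-TZVPD. A small network taught on like steps at the potential's target DFT level adjusted the electronic energies and left the geometries unchanged.

How do the two sides of the step compare? I write down an energy of reaction of 8.1 kcal/mol from start to end of the path, the products lying together as one complex. How high is the climb? The step has an activation barrier of 19.6 kcal/mol. The blind forecast of 10.0 kcal/mol for the barrier lies 9.6 kcal/mol under the calculated value. The barrier is counted from one conformer and arrangement of the partners, and a lower one is not ruled out.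

I leave the energies and look at the atoms beside the moving hydrogen. I take N9-C7 now. The computed structures have N9-C7 of length 1.45 Å in the path's first minimum, N9-C7 measuring 1.39 Å at the transition state and N9-C7 measuring 1.37 Å at the end of the path. Then N1-O8, on the oxyl side. The optimised structures show N1-O8 at 1.25 Å at the reactant end of the path, N1-O8 measuring 1.32 Å in the transition state and N1-O8 measuring 1.36 Å at the end of the path.

Now the hydrogen itself. I take the new bond to oxygen. The calculation gives H7-O8 at 0.98 Å at the end of the path and H7-O8 measuring 1.29 Å at the transition state. The guess of 1.24 Å for H7-O8 is 0.05 Å shorter than the calculated value.

One bond remains, the one that H7 leaves. Here I note a C7-H7 length of 1.10 Å at the reactant end of the path and C7-H7 measuring 1.27 Å at the saddle point. The forecast of 1.28 Å for C7-H7 is 0.01 Å longer than the calculated value. The electronic energies hold no zero-point energy, while a hydrogen moves in this step.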